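The forecaster saw two drawn molecules, the list of bonds that change, and the method to be used. It saw no energy, no length and no orbital of the calculation. What the drawings show is this: partner A is `[CH2-:7][N+:9]#[C:3]c1ccccc1`, which bears C3, C7 and N9, and partner B is `N#C[C:4]#[C:2]C#N`, which bears C2 and C4. In partner A a methylene carbon with a formal negative charge, C7, is joined to a positively charged nitrogen, N9, and N9 is joined by a triple bond to C3, which bears the phenyl ring. In partner B a triple bond between C2 and C4 has a cyano group at each end. The product `N#C[C:2]1=[C:4](C#N)[C:3](c2ccccc2)=[N:9][CH2:7]1` contains a five-membered ring, closed by two new bonds, C3-C4 and C7-C2.

How high would the barrier be? The forecaster reasoned that partner A gives electrons readily from a high-lying filled orbital. It reasoned that the two cyano groups pull the empty orbital of partner B down. Charge transfer from A to B should then govern the encounter, and the forecaster expected a positive barrier of small size.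

How long would the two new bonds be at the saddle point? The forecaster argued that C7 carries the formal negative charge and the largest share of the donating orbital, but it was probably mistaken about that share, which in such a nitrile ylide usually lies on the nitrile carbon, C3. It thought that C3 shares its electron density with the phenyl ring. From this it expected C7-C2 to be the closer contact, and it expected C3-C4 to be clearly longer.

Where on the path would the saddle point lie? The forecaster pictured an alkyne still close to linear and an ylide close to its resting shape. With so much energy to be released, the transition state should come early.

Now the geometry. The optimised saddle point has a single imaginary frequency of 177i cm-1, and it shows a C3-C4 distance of 2.51 Å at the transition state. For that contact, the forecast of 2.70 Å for C3-C4 was 0.19 Å too long. The other contact appears as a C7-C2 distance of 2.55 Å. The forecast of 2.25 Å for C7-C2 was 0.30 Å too short. Set side by side, C7-C2 at the transition state, 2.55 Å, is longer than C3-C4, 2.51 Å.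

How do the orbitals of the two molecules lie? In the calculation the gap from the HOMO of partner B to the LUMO of partner A at B3LYP-D3(BJ)/def2-SVP, 7.5 eV, is larger than the gap from the HOMO of partner A to the LUMO of partner B at B3LYP-D3(BJ)/def2-SVP, 2.1 eV. A word on the bookkeeping of electrons: charges are IAO charges and bond orders are Wiberg bond orders in the IAO basis, at B3LYP-D3(BJ)/def2-SVP. At the saddle point partner A has given up 0.28 e of charge at the transition state.

What does reaching the saddle point cost? A convention comes in here: barriers are counted from the separated molecules; unless something else is named they are given in electronic energy, in the gas phase, at B3LYP-D3(BJ)/def2-TZVP//B3LYP-D3(BJ)/def2-SVP. Bending the molecules takes 5.8 kcal/mol of electronic energy to distort partner A into its transition-state shape at B3LYP-D3(BJ)/def2-SVP in the gas phase. The other molecule needs 6.5 kcal/mol of electronic energy to distort partner B into its transition-state shape at B3LYP-D3(BJ)/def2-SVP in the gas phase. Against these stands an electronic interaction energy of -20.2 kcal/mol between the two distorted partners at the transition state at B3LYP-D3(BJ)/def2-SVP in the gas phase. With the geometry's own basis the result is a barrier of -8.0 kcal/mol in electronic energy above the separated molecules at B3LYP-D3(BJ)/def2-SVP in the gas phase. The single point on that geometry yields a barrier of -6.7 kcal/mol in electronic energy above the separated molecules at B3LYP-D3(BJ)/def2-TZVP//B3LYP-D3(BJ)/def2-SVP in the gas phase. On this quantity, the blind forecast of 3.0 kcal/mol for the barrier in electronic energy above the separated molecules at B3LYP-D3(BJ)/def2-TZVP//B3LYP-D3(BJ)/def2-SVP in the gas phase was 9.7 kcal/mol too high. The ring closure itself comes with a -89.9 kcal/mol reaction energy in electronic energy between the separate, relaxed molecules of the two sides at B3LYP-D3(BJ)/def2-TZVP//B3LYP-D3(BJ)/def2-SVP in the gas phase.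

How far have the bonds come? The computed saddle point has C3-C4 with a bond order of 0.17 at the transition state and C7-C2 with a bond order of 0.16. The triple bond of partner B appears as C4-C2 with a bond order of 2.33. In terms of progress, on average the two forming bonds stand at 13% of their change in bond order. As to the place of the saddle point on the path, the blind forecast that the transition state would be early holds: the transition state is early. This step's reaction energy is better taken from ωB97M-V/def2-TZVP, which on the same geometries gives -101.5 kcal/mol.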